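In `CC(=O)[CH:1]=[N+:4]=[N-:9].CS[CH:8]=[CH2:7]>>CS[C@H:8]1[C@H:1](C(C)=O)[N:4]=[N:9][CH2:7]1` the bonds to be made are C1-C8 and N9-C7, and no pair of bonded atoms is parted outright. The step drawn here, read from left to right, is a 1,3-dipolar cycloaddition of a diazo compound to an alkene. The diazo compound is a chain of three atoms, with C1 double-bonded to N4 and N4 double-bonded to N9; N4 carries the formal positive charge and the terminal N9 the formal negative charge. C1 bears one hydrogen and an acetyl group, attached through its carbonyl carbon. The alkene is methyl vinyl sulfide: C8 bears one hydrogen and the sulfur of a methylthio group, and C7 is a methylene end with two hydrogens. The product is one neutral molecule, a ring of five atoms in the sequence C1, N4, N9, C7, C8. C1-N4 drops to a single bond, and C8-C7 drops to a single bond. The formal charges are gone from N4 and N9, which are joined by a double bond in the ring. In the product C1 and C8 are stereocentres, each with one hydrogen, and each is drawn with a defined configuration. One set of geometries, optimised at B3LYP-D3(BJ)/def2-SVP, serves both levels; by reaction energy is meant the difference between the separate, relaxed molecules of the two sides; all energies are electronic energies in the gas phase. From M06-2X/def2-TZVP to ωB97M-V/def2-TZVP this step's reaction energy goes from -27.6 kcal/mol to -31.4 kcal/mol; that is a shift of -3.8 kcal/mol. For this class (719 counted steps), the median shift is -4.3 kcal/mol, with eight of ten between -4.9 kcal/mol and -3.6 kcal/mol; this step is among those counted and lies inside that span. As to a further step of the class, the estimate of the reaction energy at ωB97M-V/def2-TZVP is the value at M06-2X/def2-TZVP less 4.3 kcal/mol; 0.7 kcal/mol is the margin (how far that span reaches from its median); it is the shift's spread that the margin measures: how near either level comes to the true value is another matter. For this step the rule yields -27.6 kcal/mol less 4.3 kcal/mol, that is -31.9 kcal/mol; the calculation at ωB97M-V/def2-TZVP has -31.4 kcal/mol; the difference, 0.5 kcal/mol, is inside the margin.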